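Two five-membered heteroaromatic rings are drawn: a furan with a methoxy group next to the ring oxygen, and a thiophene with an aldehyde group next to sulfur.
`CO[c:8]1o[cH:5][cH:6][cH:1]1.c1csc([CH:3]=[O:7])c1>>CO[C@@:8]12O[C@@H:5]([CH:6]=[CH:1]1)[C@@H:3](c1cccs1)[O:7]2`
Partner A is `CO[c:8]1[cH:1][cH:6][cH:5]o1`, which bears C1, C5, C6 and C8, and partner B is `[O:7]=[CH:3]c1cccs1`, which bears C3 and O7. Two bonds form, C5-C3 and C8-O7, and the product is a bicyclic orthoester with the thienyl group on the new bridge. The reacting atoms make a ring of six at the endo transition state. In the calculation, where the path begins, the two partners lie side by side in one complex.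

Atom by atom, the IAO charge, at B3LYP-D3(BJ)/def2-SVP, in e at the reactant end of the path, then at the transition state, then at the product end: C5 -0.03, 0.02, 0.07; C6 -0.19, -0.12, -0.15; C1 -0.27, -0.19, -0.16; C8 0.37, 0.49, 0.55; C3 0.25, 0.13, 0.08; O7 -0.41, -0.55, -0.43.

O7 is the aldehyde oxygen, drawn double-bonded to C3 in partner B and placed between C3 and C8 in the product. The computed charges show that O7 is more negative at the transition state than at either end of the path: by 0.14 e than at the reactant end, by 0.12 e than at the product end. C8 is the furan carbon that carries the methoxy group and sits next to the ring oxygen; on the way to the transition state C8 has become more positive by 0.12 e: the largest such shift among the labelled atoms.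

Bond by bond, the Wiberg order (IAO basis, at B3LYP-D3(BJ)/def2-SVP) at the reactant end of the path, the transition state, the product end: C5-C3 0.00, 0.62, 0.91; C8-O7 0.00, 0.28, 0.84; C6-C1 1.24, 1.65, 1.90; C5-C6 1.66, 1.17, 1.00; C1-C8 1.53, 1.17, 0.96; C3-O7 1.81, 1.31, 0.97.

C5 is the unsubstituted furan carbon beside the ring oxygen, and C3 is the aldehyde carbon attached to the thiophene ring. By the bond orders, of the bonds that form or break, C5-C3, which forms, has come furthest at the transition state, 67% of its change in bond order, and C8-O7, which forms, least, 33%. The furan ring of partner A and the aldehyde group of partner B both change shape on the way: to reach its shape at the transition state partner A needs 28.5 kcal/mol of electronic energy and partner B 21.7 kcal/mol at B3LYP-D3(BJ)/def2-SVP in the gas phase: the larger part of the distortion is partner A's. Against that cost the calculation sets an electronic interaction energy of -34.4 kcal/mol between the two distorted partners at the transition state at B3LYP-D3(BJ)/def2-SVP in the gas phase.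

Reactant end of the path, transition state, product end: in that order, the sum of the Wiberg orders of the changing bonds that end at one atom: O7 (C8-O7 and C3-O7): 1.81, 1.59, 1.81, the transition state's the lowest of the three; C8 (C8-O7 and C1-C8): 1.53, 1.45, 1.80, the transition state's neither the lowest nor the highest of the three by as much as 0.10.

Lowest at the transition state, by 0.10 or more against both ends, in 95, neither lowest nor highest by that much in 5, highest in 0: that is how the sum of the orders of an atom's changing bonds stands in every 100 labelled atoms, in the steps computed for this set as this one was, that have two or more such bonds and are more negative at the transition state than at either end of the path; O7 is among the 95 with the lowest sum at the transition state.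

For the addition of the aldehyde group across the furan ring the computed result is a 16.7 kcal/mol barrier in electronic energy above the separated molecules at ωB97M-V/def2-TZVP//B3LYP-D3(BJ)/def2-SVP in the gas phase.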